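One bond has to be made and one broken in `C[Si:8](C)(C)[C@H:5]1[CH:3]=[CH:6][C:4](Cl)=[CH:9]1>>C[Si:8](C)(C)[C@@H:3]1[CH:5]=[CH:9][C:4](Cl)=[CH:6]1`: Si8-C3 forms and Si8-C5 breaks. The step drawn here, read from left to right, is a [1,5]-sigmatropic shift of a silyl group around a cyclopentadiene ring. The reactant is a five-membered carbon ring, running C5, C3, C6, C4, C9 and back to C5. C5 is its one saturated ring atom. It bears a hydrogen and a trimethylsilyl group, attached through Si8, and its two ring neighbours are C3 and C9. Those four groups differ, so C5 is a stereocentre, and the drawing gives it a defined configuration. The other four ring atoms make up the diene: C3-C6 and C4-C9 are drawn as double bonds, and C6-C4 is the single bond between them. C3, C6 and C9 each carry one hydrogen. C4 carries the chlorine atom, which stays on C4 through the step. The three methyl groups on Si8 also stay where they are. Of the two ring neighbours of C5, Si8 takes C3, the one with no direct bond to C4. The ring bonds change with it: C5-C9 rises to a double bond, C6-C4 rises to a double bond, and C3-C6 and C4-C9 each drop to a single bond. In the product `C[Si:8](C)(C)[C@@H:3]1[CH:5]=[CH:9][C:4](Cl)=[CH:6]1`, C3 is the saturated ring atom and the new stereocentre, bearing its hydrogen and the silyl group, while C5 now bears a hydrogen alone. Both barriers are electronic energies in the gas phase, counted from the reactant at its lowest located minimum, on geometries from B3LYP-D3(BJ)/def2-SVP. Between B3LYP-D3(BJ)/def2-SVP and ωB97M-V/def2-TZVP this step's barrier moves by -1.3 kcal/mol: from 15.0 kcal/mol to 13.7 kcal/mol. The 212 steps of its class computed alike show -1.7 kcal/mol in the median for that change, eight of ten between -2.6 kcal/mol and -1.3 kcal/mol: this step lies at the upper edge of that span. Add the class's median to a barrier at B3LYP-D3(BJ)/def2-SVP: in eight of ten or more of these steps the sum lay within 0.9 kcal/mol of the barrier at ωB97M-V/def2-TZVP; on a next step of the class allow for as much. Held against this step: the sum, 13.3 kcal/mol, lies 0.4 kcal/mol from the barrier at ωB97M-V/def2-TZVP, 13.7 kcal/mol: inside the allowance.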